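Question: for the rearrangement `C[C@@H]1[C@H]([CH3:8])[C:9](=O)[NH:1]1>>C[C@H]([C@H]1[C:9](=O)[CH2:8]1)[NH2:1]`, what would be forecast from the structures alone for the barrier, for the two bonds to H8 at the transition state and for the position of that transition state, and what does the calculation give?

The forecaster thought of a ring contraction joined to a hydrogen transfer, with all four bonds changing in one event. The drawn structures show what has to change. The reactant `[CH3:8][C@@H]1[C:9](=O)[NH:1][C@@H]1C` holds a ring of four atoms that contains N1 and the carbonyl carbon C9, and the methyl carbon C8 hangs on the ring carbon next to C9. In the product `C[C@@H]([NH2:1])[C@@H]1[CH2:8][C:9]1=O` the ring has three atoms, among them C8 and C9, and the nitrogen stands outside it as an amino group. N1-C9 breaks and C8-H8 breaks. C9-C8 forms and N1-H8 forms.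

The forecaster reasoned that the hydrogen would be hard to remove from an unactivated methyl carbon. It reasoned that cutting the nitrogen from the carbonyl carbon would discard the stabilisation of the amide. The forecaster judged that the product should lie above the reactant in enthalpy, and it inferred that the transition state should be late. The forecaster expected the hydrogen to be mostly handed over to nitrogen there, so the breaking bond to carbon should be stretched and the forming bond to nitrogen should be close to its final length. For the barrier the forecaster expected a costly hydrogen transfer, and it expected the unfavourable reaction enthalpy to add to that cost.

The saddle point and the energies at B97-D3/def2-mSVP are those of the data set of Grambow, Pattanaik and Green: enthalpies in the gas phase, each side as the set optimised it. The set checked that the motion of the imaginary mode fits the bonds that change and reports no path followed down from the saddle point. Bond orders (Wiberg, IAO basis) and IAO charges are ours, at B3LYP-D3(BJ)/def2-SVP on the set's geometries, as is any energy named at that level.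

The hydrogen comes next. The calculation gives C8-H8 at 1.10 Å in the reactant. At the saddle point it gives C8-H8 at 1.85 Å at the transition state and N1-H8 at 1.12 Å. The amino group that results has N1-H8 at 1.02 Å in the product. In terms of bond order, C8-H8 has made 77% of its change in bond order at the transition state, and N1-H8 has made 68% of its change in bond order.

Now the two bonds of the ring skeleton. The calculation gives N1-C9 at 1.38 Å in the reactant. The saddle point shows N1-C9 at 1.68 Å at the transition state and C9-C8 at 2.21 Å. The closed three-membered ring has C9-C8 at 1.48 Å in the product. On how far each has come: N1-C9 has made 43% of its change in bond order at the transition state, and C9-C8 has made 17% of its change in bond order. On the two breaking bonds: at the transition state, N1-C9 is less advanced than C8-H8. On the two forming bonds: N1-H8 is further along than C9-C8 at the transition state. Over all four, on average the four forming and breaking bonds stand at 51% of their change in bond order at the transition state. The charges at the methyl carbon are, by the calculation, -0.38 e on C8 in the reactant and -0.66 e on C8 at the transition state. The vibrational analysis of the saddle point gives a single imaginary frequency of 994i cm-1.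

Then the energies. The calculation gives an 83.9 kcal/mol barrier above the reactant. For the two sides it gives a 40.2 kcal/mol reaction energy. For the back reaction it gives a reverse barrier of 43.7 kcal/mol above the product.

The verdicts, item by item. On the breaking bond to hydrogen: the blind forecast of 1.55 Å for C8-H8 at the transition state is 0.30 Å shorter than the calculated value. On the forming bond to hydrogen: the forecast of 1.25 Å for N1-H8 is 0.13 Å longer than the calculated value and counts as a hit. On the position of the saddle point: the blind forecast that the transition state would be late does not hold: this is a central transition state. On the energy of activation: the blind forecast of 66.0 kcal/mol for the barrier lies 17.9 kcal/mol under the calculated value.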